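The structure is `CC(=O)[N:1]1[CH2:2][CH2:4][CH:5]([NH:6][C@@H]2CCN(C(=O)N3CC[C@H](N(C)C(=O)c4ccc(-c5ccc(C(F)(F)F)cc5)cc4)C3)C2)[CH2:3][CH2:7]1`. At one end of the drawing a trifluoromethyl group sits on a benzene ring, and that ring is bonded to a second benzene ring. The second ring bears an amide carbonyl, whose nitrogen carries a methyl group and joins a pyrrolidine ring at a ring carbon. The nitrogen of this pyrrolidine is linked through a urea carbonyl to the nitrogen of a second pyrrolidine. A ring carbon of the second pyrrolidine is bonded to the amine nitrogen N6, and N6 is bonded to C5. C5 belongs to the moving part, the ring C2-C4-C5-C3-C7-N1, and an acetyl group on N1 ends the drawing. The step is a piperidine ring leaving its chair. The chair is the one in which N6 on C5 is equatorial. Geometries and energies are those of OrbMol v2, a neural network potential.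

The forecaster began at N1: the acetyl group held that nitrogen almost flat, which left the ring somewhat flattened there, made the torsions about N1 cheaper to distort than those of an all-carbon ring, and eased eclipsing across the N1 bonds, where a pair of hydrogens was missing. Accordingly, the familiar chair-to-twist cost of an all-carbon ring served as the starting point, and both its barrier and its endpoint were trimmed a little. N6 on C5 was judged to add only a trace of strain, for it could settle into a pseudo-equatorial, isoclinal-like position in the twist-boat. With no substituents on C2 or C7, the acetyl group was taken to meet no serious clash and to stay in the plane of N1 throughout. The remote tail, with its urea-bearing ring and biaryl amide, was expected to ride along, perhaps trading small dispersion contacts but exerting no directed effect. A contact between the N6 hydrogen and the ring looked weak and the acetyl oxygen pointed away, leaving no meaningful hydrogen bond to stabilise the twist form. The forecast closed on a barrier somewhat under the all-carbon value and a twist-boat somewhat nearer the chair than in the all-carbon ring.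

A chair lies at the start and a twist-boat at the end. Barriers count from the starting minimum, as gas-phase electronic energy, except where stated. The computation returns a climb of 7.4 kcal/mol in electronic energy to the saddle point. The barrier is that of a single starting conformer. The guess for the barrier in electronic energy, 10.0 kcal/mol, ended up 2.6 kcal/mol too high. Thermal correction yields 7.8 kcal/mol as the free energy of activation at 298 K (low modes treated after Grimme). The second minimum sits 4.6 kcal/mol above the first in electronic energy. For the end minus the start in electronic energy the forecast stood at 4.8 kcal/mol, 0.2 kcal/mol too high. The free energy of the step at 298 K comes to 4.5 kcal/mol. The path also contains a return barrier of 2.8 kcal/mol in electronic energy. The potential aims to copy ωB97M-V/def2-TZVPD. At the saddle point the total pucker of the ring comes to 0.61 Å; it is 0.56 Å in the chair and 0.76 Å in the twist-boat. The sum of the three bond angles at N1 reads 360° at the saddle, against about 360° in the chair and about 360° in the twist-boat. This is the first leg of a ring inversion; the way on to the other chair was not computed.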